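I start from the drawing: `N#CC[C@@H:5]1[CH2:8][CH:4]=[N:6]1>>N#CC/[CH:5]=[N:6]/[CH:4]=[CH2:8]`. C8-C5 has to break. C8-C4 rises to a double bond, N6-C5 rises to a double bond, and C4-N6 drops to a single bond. The four-membered ring of the reactant opens into a chain. In the product N6 carries C4, and C4 carries C8 as a methylene end. The cyanomethyl group stays on C5. The step drawn here, read from left to right, is a four-electron ring opening of a 1-azetine.

I take the saddle point and the minima on both sides as optimised at B3LYP-D3(BJ)/def2-SVP, in gas phase. Every other level I use is a single point on those structures. That leaves me two questions. How high is the barrier? How far does the number differ from level to level?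

Energies are given in electronic energy at B3LYP-D3(BJ)/def2-SVP in the gas phase, unless something else is named, and a barrier is counted from the reactant at its lowest located minimum. I begin where the structures came from, and the calculation finds a 32.9 kcal/mol barrier in electronic energy above the reactant at its lowest located minimum at B3LYP-D3(BJ)/def2-SVP in the gas phase. I note that and take the single points one by one. The opening single point comes to a 35.7 kcal/mol barrier in electronic energy above the reactant at its lowest located minimum at M06-2X/6-311+G(d,p)//B3LYP-D3(BJ)/def2-SVP in the gas phase. The next one comes to a 34.7 kcal/mol barrier in electronic energy above the reactant at its lowest located minimum at PBE0-D3(BJ)/def2-TZVP//B3LYP-D3(BJ)/def2-SVP in the gas phase. Two levels remain, and they share a functional and differ in basis set. One of them gives a 36.9 kcal/mol barrier in electronic energy above the reactant at its lowest located minimum at ωB97X-D/6-311+G(d,p)//B3LYP-D3(BJ)/def2-SVP in the gas phase. The other gives a 36.7 kcal/mol barrier in electronic energy above the reactant at its lowest located minimum at ωB97X-D/def2-TZVP//B3LYP-D3(BJ)/def2-SVP in the gas phase.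

Now I turn to the two ends of the step, the azetine and the open chain. I begin again with the level of the structures, which yields a reaction energy in electronic energy between the separate, relaxed molecules of the two sides at B3LYP-D3(BJ)/def2-SVP in the gas phase that comes to -8.4 kcal/mol. The single points follow in the same sequence. I write down a reaction energy in electronic energy between the separate, relaxed molecules of the two sides at M06-2X/6-311+G(d,p)//B3LYP-D3(BJ)/def2-SVP in the gas phase that comes to -4.4 kcal/mol. Then I write down a reaction energy in electronic energy between the separate, relaxed molecules of the two sides at PBE0-D3(BJ)/def2-TZVP//B3LYP-D3(BJ)/def2-SVP in the gas phase that comes to -3.6 kcal/mol. The third entry is a reaction energy in electronic energy between the separate, relaxed molecules of the two sides at ωB97X-D/6-311+G(d,p)//B3LYP-D3(BJ)/def2-SVP in the gas phase that comes to -2.8 kcal/mol. The fourth entry is a reaction energy in electronic energy between the separate, relaxed molecules of the two sides at ωB97X-D/def2-TZVP//B3LYP-D3(BJ)/def2-SVP in the gas phase that comes to -3.4 kcal/mol.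

That settles the list of barriers and reaction energies. I go back to the barriers and take each shift in the same sequence. Set against B3LYP-D3(BJ)/def2-SVP, M06-2X/6-311+G(d,p)//B3LYP-D3(BJ)/def2-SVP raises the barrier, counted from the reactant at its lowest located minimum, by 2.8 kcal/mol, both in electronic energy in the gas phase. I commit that to memory and take the next level. Set against B3LYP-D3(BJ)/def2-SVP, PBE0-D3(BJ)/def2-TZVP//B3LYP-D3(BJ)/def2-SVP raises the barrier, counted from the reactant at its lowest located minimum, by 1.8 kcal/mol, both in electronic energy in the gas phase. The pair with the shared functional comes now. Set against B3LYP-D3(BJ)/def2-SVP, ωB97X-D/6-311+G(d,p)//B3LYP-D3(BJ)/def2-SVP raises the barrier, counted from the reactant at its lowest located minimum, by 3.9 kcal/mol, both in electronic energy in the gas phase. One level is left. Set against B3LYP-D3(BJ)/def2-SVP, ωB97X-D/def2-TZVP//B3LYP-D3(BJ)/def2-SVP raises the barrier, counted from the reactant at its lowest located minimum, by 3.7 kcal/mol, both in electronic energy in the gas phase.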